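How high is the barrier in the step in front of you today? Here it is as drawn: `O=[C:3]1[O:8][CH2:9][C@@H:5]1Oc1ccccc1>>O=[C:3]=[CH:5]Oc1ccccc1.[O:8]=[CH2:9]`. As drawn, from left to right, this step is a [2+2] cycloreversion of a beta-lactone to a ketene and a carbonyl compound. Start with the left side. The reactant is a four-membered ring. Walk round it: C3 carries the carbonyl oxygen, O8 is the ring oxygen, C9 is a methylene end, and C5 bears the phenoxy group and one hydrogen. Which bonds have to go? C5-C9 and O8-C3 break. What becomes of the other two ring bonds? C5-C3 rises to a double bond, and C9-O8 rises to a double bond. So the ring opens into two molecules. Does all of this happen in a single passage, and how stretched are the breaking bonds at the top?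

Along the path the bonds change in one stage. In the intact ring you have a C5-C9 distance of 1.55 Å at the reactant end of the path and an O8-C3 distance of 1.37 Å. And at the top? The optimised structure has lengths of 2.42 Å for C5-C9 and 1.87 Å for O8-C3 at the transition state. How far has each bond come? You need a definition for that: by bond order is meant the Wiberg bond order in the IAO basis, by charge the IAO charge, at B3LYP-D3(BJ)/def2-SVP. C5-C9 stands at 76% of its change in bond order at the transition state, and O8-C3 stands at 68% of its change in bond order. The bond order of C5-C9 at the transition state, 0.24, is smaller than that of O8-C3, 0.36. And the two bonds on their way to double bonds? The same structure carries a C5-C3 bond order of 1.37 at the transition state and a C9-O8 bond order of 1.55. Where does that put the saddle point between reactant and products? The two breaking bonds have made 72% of their change in bond order on average, and the transition state is late.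

Does charge move on the two carbons that part company? The carbon with the phenoxy group has 0.01 e on C5 at the reactant end of the path and -0.13 e on C5 at the transition state. The methylene carbon has -0.07 e on C9 at the reactant end of the path and 0.08 e on C9 at the transition state. What motion carries the molecule across? The calculation finds a single imaginary frequency of 336i cm-1. C5-C9 makes up 22% of the stretching of the two breaking bonds in the imaginary mode, and O8-C3 makes up 78% of the stretching of the two breaking bonds in the imaginary mode.

Now back to your opening question, and a convention for the energies: unless the sentence names something else, read every energy as free energy (harmonic, 1 M) at ωB97X-D/def2-SVP on geometries from B3LYP-D3(BJ)/def2-SVP in the gas phase and every barrier as measured from the minimum at the reactant end of the path. The climb out of the ring comes to a barrier of 57.0 kcal/mol at ωB97X-D/def2-SVP//B3LYP-D3(BJ)/def2-SVP in the gas phase, in free energy (harmonic, 1 M), above the minimum at the reactant end of the path. And where does the step end? The two products stand at the end of the path with a 33.7 kcal/mol reaction energy at ωB97X-D/def2-SVP//B3LYP-D3(BJ)/def2-SVP in the gas phase, in free energy (harmonic, 1 M), between the minima at the two ends of the path.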